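The two reactions are the ethyl member, `CCC(CC)[S@@H+:9][SiH2-:4]>>CCC(CC)[S:9][SiH3:4]`, and the 2-fluorophenyl member, `Fc1ccccc1C(c1ccccc1F)[S@@H+:9][SiH2-:4]>>Fc1ccccc1C(c1ccccc1F)[S:9][SiH3:4]`.

As drawn, from left to right, either reaction is a shift of a hydrogen from sulfur to silicon in the Lewis adduct of a silylene with a single thiol molecule, the second half of the insertion into the S-H bond, computed in the gas phase.

What stays the same in both reactions is the reacting core. A sulfur atom, S9, is bonded to a hydrogen, H9, to a silicon atom, Si4, and to a carbon atom. Si4 carries two further hydrogens. As drawn, S9 bears a formal positive charge and Si4 a formal negative charge, and these two cancel, leaving each reactant neutral overall. The bond changes are common to both members: the Si4-H9 bond forms and the S9-H9 bond breaks, in the same step. Silicon and sulfur are joined on both sides of the arrow.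

The one change of group lies on the carbon atom bonded to S9, which also carries one hydrogen. In the ethyl member this carbon bears two ethyl groups. In the 2-fluorophenyl member it bears two 2-fluorophenyl groups, each ring having its fluorine on the ring carbon next to the point of attachment. The varied groups therefore stand on an atom next to S9, and that carbon itself neither gains nor loses a bond. In each product the formal charges are gone: S9 is bonded to that carbon and to Si4, and Si4 carries three hydrogens, the former H9 among them.

At 1.0 kcal/mol or less a gap counts as too close to call; both media use one set of geometries, optimised in the gas phase; a barrier means, for both members, the height above the reactant at its lowest located minimum; the kind of energy and the level stay the same throughout: electronic energy, at B3LYP-D3(BJ)/def2-SVP.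

The barriers in the gas phase are 16.3 kcal/mol for the ethyl member and 16.0 kcal/mol for the 2-fluorophenyl member, a gap of 0.3 kcal/mol: too close to call.

In a conductor-like polarizable continuum model of toluene the barrier is 18.6 kcal/mol for the ethyl member and 17.5 kcal/mol for the 2-fluorophenyl member: the 2-fluorophenyl member has the lower barrier, by 1.1 kcal/mol.

With the change of medium the ethyl member's barrier moves by +2.3 kcal/mol and the 2-fluorophenyl member's by +1.5 kcal/mol; the 2-fluorophenyl member's barrier less the ethyl member's makes a gap of -0.3 kcal/mol before the change and of -1.1 kcal/mol after, a move of 0.8 kcal/mol.

Taking the counted pairs of the class together, 123 pairs of 117 reactions, 2.1 kcal/mol is the median size of a barrier's move and 0.2 kcal/mol that of a gap's; eight of ten gaps move by 0.4 kcal/mol or less; 50 of the pairs have a gap that is called in the gas phase: in the conductor-like model of toluene the order is kept in 43 of these, turned round in none and too close to call in 7; this pair is among those counted.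

If a further pair of this class is in question, what the gap is in the gas phase serves as the estimate in the conductor-like model of toluene, and eight of ten stay within 0.4 kcal/mol of that; the barriers themselves move at least twice as far: 2.1 kcal/mol in the median against 0.2 kcal/mol; what is counted is what the change of medium does to a pair's gap, not the error of the continuum model.

Worked on this pair: a move of 0.8 kcal/mol, beyond the allowance of 0.4 kcal/mol; in the gas phase the two are too close to call; in the conductor-like model of toluene the 2-fluorophenyl member has the lower barrier.

How often such an estimate holds was counted on some computed cases of the class; for further cases it may hold less often.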